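`C1CC12[CH:3]=[CH:2][CH:9]=[CH:5]2.C[C:6](C1CC1)=[S:8]>>C[C@@:6]1(C2CC2)[C@@H:3]2C3(CC3)[C@@H:5]([CH:9]=[CH:2]2)[S:8]1`

`C1CC12[CH:3]=[CH:2][CH:9]=[CH:5]2.C[C:6](c1ccccc1)=[S:8]>>C[C@@:6]1(c2ccccc2)[C@@H:3]2C3(CC3)[C@@H:5]([CH:9]=[CH:2]2)[S:8]1`

Each of the two reactions drawn here, read from left to right, is a hetero-Diels-Alder reaction of a diene with a thiocarbonyl compound.

The single change between the two structures is the group on C6: the cyclopropyl member carries a cyclopropyl group there, and the phenyl member carries a phenyl group. Both members share one diene, a five-membered carbon ring with its double bonds at C3-C2 and C9-C5. The fifth atom of that ring, unlabelled, stands between C3 and C5 and is a spiro carbon, shared with a three-membered ring. The partner in each member is a thiocarbonyl compound with a carbon-sulfur double bond, C6-S8, and C6 also bears a methyl group and the varied group. In both reactions, two bonds form: C3-C6 and C5-S8. No bond is drawn as breaking. C6-S8, C3-C2 and C9-C5 each drop to a single bond, and C2-C9 rises to a double bond. The varied group sits directly on C6, an atom that gains a bond. Each product is a bridged bicycle containing sulfur. Its six-membered ring runs through C3, C2, C9, C5, S8 and C6, and the spiro carbon forms a one-atom bridge between C3 and C5, with the three-membered ring intact. C6 in the product bears the methyl group, the varied group, S8 and C3.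

The zero of both barriers is the separated molecules; the kind of energy and the medium stay the same throughout: electronic energy, in the gas phase; both levels use one set of geometries, optimised at B3LYP-D3(BJ)/def2-SVP; two barriers that lie 1.0 kcal/mol or less apart count as too close to call.

For the cyclopropyl member the barrier at M06-2X/def2-TZVP is 13.4 kcal/mol, for the phenyl member it is 10.9 kcal/mol, a gap of 2.5 kcal/mol with the phenyl member as the lower.

At ωB97M-V/def2-TZVP, the cyclopropyl member has a barrier of 13.0 kcal/mol and the phenyl member one of 10.3 kcal/mol; the gap is 2.7 kcal/mol, and the lower barrier is the phenyl member's.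

Between M06-2X/def2-TZVP and ωB97M-V/def2-TZVP the two barriers move by -0.4 kcal/mol (the cyclopropyl member) and -0.6 kcal/mol (the phenyl member); with its sign, as the phenyl member's barrier less the cyclopropyl member's, the gap reads -2.5 kcal/mol and then -2.7 kcal/mol: a move of 0.2 kcal/mol.

With 99 pairs of 135 reactions of this class counted, the median size of a barrier's move is 0.7 kcal/mol, that of a gap's move 0.2 kcal/mol; 0.3 kcal/mol or less is the move of eight gaps in ten; 68 of the pairs have a gap that is called at M06-2X/def2-TZVP: at ωB97M-V/def2-TZVP the order is kept in 63 of these, turned round in none and too close to call in 5; this pair is among those counted.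

With a further pair of the class in view, the gap at M06-2X/def2-TZVP stands for the gap at ωB97M-V/def2-TZVP, give or take 0.3 kcal/mol in eight cases of ten; against a gap's 0.2 kcal/mol, a barrier's own median move is 0.7 kcal/mol: twice as much or more; these numbers are on the change of level alone, not on how true either level is.

The gap of this pair moves by 0.2 kcal/mol, which lies within the 0.3 kcal/mol that covers eight cases of ten; the order of the two holds, with the phenyl member the lower at M06-2X/def2-TZVP as at ωB97M-V/def2-TZVP.

How often such an estimate holds was counted on some computed cases of the class; for further cases it may hold less often.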